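`CN(C)[c:2]1nc[cH:4][n:5][n:7]1.FC(F)(F)C[C:9]#[CH:8]`

Two bonds have to be made, C2-C9 and C4-C8, and two have to be broken, C2-N7 and N5-C4, in the step `CN(C)[c:2]1nc[cH:4][n:5][n:7]1.FC(F)(F)C[C:9]#[CH:8]>>CN(C)[c:2]1nc[cH:4][cH:8][c:9]1CC(F)(F)F.[N:5]#[N:7]`.

The step drawn here, read from left to right, is a Diels-Alder reaction of a triazine or pyridazine with an alkyne in which dinitrogen leaves in the same kinetic step. From the saddle point the path followed at this level leads down to the aromatic ring and dinitrogen and passes the bicyclic adduct's geometry without stopping at a minimum.

What is the ring that holds four of these atoms? It is a triazine, a six-membered ring of three nitrogen atoms and three carbon atoms. C2 is joined to N7, N7 to N5 and N5 to C4, and an unlabelled carbon atom and an unlabelled nitrogen atom link C4 back to C2.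

What sits at those reacting atoms? C2 carries a dimethylamino group and C4 carries one hydrogen atom. N5 and N7 are neighbours in the ring and carry no substituent.

What does the alkyne bring? Its triple bond is C9-C8. The terminal atom C8 carries one hydrogen atom, and C9 carries a methylene group that ends in a trifluoromethyl group.

What is new in the products? The new six-membered ring has five carbon atoms and one nitrogen atom, and C9 and C8 now stand in it where N7 and N5 stood in the triazine. The dimethylamino group on C2 and the methylene group on C9 sit on adjacent ring atoms, and C8 and C4 each bear one hydrogen atom. N5 and N7 form the second product, dinitrogen, with a triple bond between them.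

Both barriers are electronic energies in the gas phase, counted from the separated molecules, on geometries from B3LYP-D3(BJ)/def2-SVP. This step's barrier is 20.7 kcal/mol at B3LYP-D3(BJ)/def2-SVP and 25.6 kcal/mol at ωB97M-V/def2-TZVP: it moves by +4.9 kcal/mol. Of its class 296 steps are computed alike: for them that move has a median of +4.1 kcal/mol, and eight of ten lie between +3.0 kcal/mol and +6.4 kcal/mol: this step lies inside that span. The barrier at ωB97M-V/def2-TZVP of a next step computed alike is estimated by its barrier at B3LYP-D3(BJ)/def2-SVP with the class's median added, give or take 2.3 kcal/mol: no fewer than eight of ten counted steps lay within the allowance. With nothing added this step's barriers at B3LYP-D3(BJ)/def2-SVP and at ωB97M-V/def2-TZVP lie 4.9 kcal/mol apart; adding the median gives 24.8 kcal/mol and leaves 0.8 kcal/mol: within the allowance. This step is itself among the 296 steps counted.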